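Start with the drawn step, `Fc1c(F)c(F)c([C:1]#[N+:6][S-:9])c(F)c1F.CS[CH:8]=[CH2:5]>>CS[C@@H:8]1[S:9][N:6]=[C:1](c2c(F)c(F)c(F)c(F)c2F)[CH2:5]1`. A pentafluorophenyl group sits on C1, and N6 links C1 to the terminal S9. On the other molecule a methylthio group sits on C8, and C5 is a methylene end. Partner A is `Fc1c(F)c(F)c([C:1]#[N+:6][S-:9])c(F)c1F`, which bears C1, N6 and S9, and partner B is `[CH2:5]=[CH:8]SC`, which bears C5 and C8. As drawn, from left to right, this step is a 1,3-dipolar cycloaddition of a nitrile sulfide to an alkene.

Which bonds have to change? C1-C5 and S9-C8 form, so a ring closes through C1, N6, S9, C8 and C5. C5-C8 drops to a single bond, and C1-N6 drops to a double bond.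

What would the groups do to these bonds? The forecaster reasoned that the pentafluorophenyl group would drain electron density from partner A and make C1 the electrophilic end. It reasoned that the sulfur lone pair of partner B would make C5 the nucleophilic end. The forecaster concluded that C1-C5 would be further along than S9-C8 at the transition state. It expected the carbon-carbon contact to lie in the range of a cycloaddition bond in the making, and it expected S9 to approach C8 at a greater distance because carbon-sulfur bonds would be long even in the product. The forecaster judged partner A reactive and the two partners complementary, and it expected the barrier to reflect both.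

How long are the forming bonds at the transition state? The optimised saddle point, with a single imaginary frequency of 318i cm-1, has 2.18 Å for C1-C5 and 3.00 Å for S9-C8 at the transition state. The forecast of 2.15 Å for C1-C5 was 0.03 Å too short, which counts as a hit. On the sulfur contact, the forecast of 2.60 Å for S9-C8 was 0.40 Å too short. The finished ring has C1-C5 at 1.53 Å at the product end of the path and S9-C8 at 1.86 Å.

By bond order is meant the Wiberg bond order in the IAO basis, by charge the IAO charge, at B3LYP-D3(BJ)/def2-SVP. How far have the two forming bonds come on that measure? C1-C5 stands at 32% of its change in bond order at the transition state, and S9-C8 stands at 20% of its change in bond order. The two forming bonds have made 26% of their change in bond order on average, and the saddle point is early. The path has a single stage. The blind forecast that C1-C5 would be further along than S9-C8 at the transition state has the numbers leaning in its favour: they put C1-C5 ahead, though not by enough on every measure for a firm call.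

Now the energies. Barriers are counted from the separated molecules; unless something else is named they are given in electronic energy, in the gas phase, at B3LYP-D3(BJ)/def2-TZVP//B3LYP-D3(BJ)/def2-SVP. What does it cost to bend each partner into shape? The electronic distortion energy of partner A at B3LYP-D3(BJ)/def2-SVP in the gas phase, 14.1 kcal/mol, is larger than that of partner B, 3.7 kcal/mol. Against that cost stands an electronic interaction energy of -16.8 kcal/mol between the two distorted partners at the transition state at B3LYP-D3(BJ)/def2-SVP in the gas phase.

How high is the climb? The calculation gives a 3.5 kcal/mol barrier in electronic energy above the separated molecules at B3LYP-D3(BJ)/def2-TZVP//B3LYP-D3(BJ)/def2-SVP in the gas phase. The blind forecast of 11.0 kcal/mol for the barrier in electronic energy above the separated molecules at B3LYP-D3(BJ)/def2-TZVP//B3LYP-D3(BJ)/def2-SVP in the gas phase was 7.5 kcal/mol too high.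

Where does the step end? It ends at a reaction energy of -43.0 kcal/mol in electronic energy between the separate, relaxed molecules of the two sides at B3LYP-D3(BJ)/def2-TZVP//B3LYP-D3(BJ)/def2-SVP in the gas phase. For steps of this kind the more reliable ωB97M-V/def2-TZVP puts the reaction energy about 11 kcal/mol lower than B3LYP-D3(BJ)/def2-TZVP does, which would make it about -54 kcal/mol for this step.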